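Start with what is drawn: `c1c(C(=NOC[CH2:6])c2ccccc2)cccc1.COC([CH:4]=[CH2:2])=O>>O(C)C([CH:4][CH2:2][CH2:6]CON=C(c1ccccc1)c1ccccc1)=O`. You can see that C6 is a methylene end carrying the unpaired electron, and the carbon next to it bears the oxygen of the oxime ether. In the methyl acrylate, C2 is the unsubstituted end of the double bond, and C4 carries the ester group. Which bonds change? C6-C2 forms, and C2-C4 falls to a single bond, which leaves the unpaired electron on C4 in the product. In kind, the step is an attack of a carbon radical on an alkene with an acceptor group.

What should you make of the barrier from these structures alone? The forecaster reasoned that a mildly nucleophilic alkyl radical should meet a good acceptor in the acrylate, and that charge transfer should lower the barrier. It thought that the oxygen near C6 would make the radical less nucleophilic and raise the barrier slightly. The forecaster expected the diphenyl imine unit to bind the acrylate. Part of that binding would have to be given up to bring C6 and C2 into position, and that should raise the barrier further.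

And the forming bond? The forecaster argued that trading a pi bond for a sigma bond should make the step clearly exothermic. It expected an early transition state with a long C6-C2 distance.

Now look at the saddle point. The computed structure has C6-C2 at 2.33 Å at the transition state, beside C2-C4 measuring 1.35 Å in the transition structure. The guess of 2.32 Å for C6-C2 is 0.01 Å shorter than the calculated value. What can you compare these lengths with? The computation gives C2-C4 at 1.32 Å in the path's first minimum, and then a C2-C4 distance of 1.48 Å at the product end of the path with C6-C2 measuring 1.54 Å at the path's end.

How high does the barrier lie? The origin of both geometries and energies is a neural network potential named OrbMol v2. The zero is the complex of both partners, in gas-phase electronic energy. For this step you get a barrier that comes to 3.9 kcal/mol. The blind forecast of 7.5 kcal/mol for the barrier lies 3.6 kcal/mol over the calculated value. And where does the step finish? The calculation puts it at a reaction energy of -29.9 kcal/mol from the first minimum to the last. A single arrangement and conformer of the partners was followed, and a lower one is not ruled out. The potential was built to copy ωB97M-V/def2-TZVPD.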